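`CC(=O)[N-:1]/[N+:5](C)=[N:2]/C.c1csc([C:8]#[CH:9])c1>>CC(=O)[N:1]1[N:5](C)[N:2](C)[C:8](c2cccs2)=[CH:9]1`

`COC(=O)[N-:1]/[N+:5](C)=[N:2]/C.c1csc([C:8]#[CH:9])c1>>COC(=O)[N:1]1[N:5](C)[N:2](C)[C:8](c2cccs2)=[CH:9]1`

As drawn, from left to right, either reaction is a 1,3-dipolar cycloaddition of an azimine to an alkyne.

The two reactions differ at one place: the group on N1, acetyl in the acetyl member and methoxycarbonyl in the methoxycarbonyl member. The carbonyl carbon of that group is bonded directly to N1, and its remaining substituent is a methyl group in the acetyl member and a methoxy group in the methoxycarbonyl member. N1 is itself a reacting atom: it gains the new bond N1-C9. The rest of the drawing is common to both reactions. The azimine is an open chain of three nitrogen atoms, N1, N5 and N2. N1 bears the formal negative charge, N5 in the middle bears the formal positive charge and a methyl group, and N2 is a terminal atom with a methyl group, joined to N5 by a double bond. The alkyne is terminal: C8 carries a thiophene ring, attached through the ring carbon next to sulfur, and C9 carries hydrogen. Two bonds form, N2-C8 and N1-C9, and no bond breaks. N2-N5 drops to a single bond, and C8-C9, a triple bond in the alkyne, drops to a double bond. Each product is a neutral five-membered ring of N1, N5, N2, C8 and C9, with methyl groups on N5 and N2 and the thiophene ring on C8.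

A barrier means, for both members, the height above the separated molecules; one set of geometries, from the gas phase, serves both media; electronic energy and the level B3LYP-D3(BJ)/def2-SVP apply to every barrier here; gaps of 1.0 kcal/mol or less are left uncalled.

The barriers in the gas phase are 5.1 kcal/mol for the acetyl member and 4.3 kcal/mol for the methoxycarbonyl member; at 0.8 kcal/mol apart the two are too close to call.

In a conductor-like polarizable continuum model of acetonitrile one finds a barrier of 8.6 kcal/mol for the acetyl member and of 9.7 kcal/mol for the methoxycarbonyl member; between the two lies a gap of 1.1 kcal/mol, the acetyl member being the lower.

Set against the gas phase, the conductor-like model of acetonitrile moves the acetyl member's barrier by +3.5 kcal/mol and the methoxycarbonyl member's by +5.4 kcal/mol; taken as the methoxycarbonyl member's barrier less the acetyl member's, the gap is -0.8 kcal/mol in the gas phase and +1.1 kcal/mol in the conductor-like model of acetonitrile, a move of 1.9 kcal/mol.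

With 354 pairs of 297 reactions of this class counted, by size, the median move is 3.7 kcal/mol for a barrier and 1.1 kcal/mol for a gap, and eight gaps of ten move by 2.1 kcal/mol or less; the order that is called in the gas phase, in 213 pairs, stands in the conductor-like model of acetonitrile in 173, is turned round in 2 and is too close to call in 38; the class's count takes in this pair too.

If a further pair of this class is in question, carry the gap over from the gas phase to the conductor-like model of acetonitrile unchanged and allow 2.1 kcal/mol, which covers eight cases of ten; a barrier by itself moves by 3.7 kcal/mol in the median, at least twice as far as a gap (1.1 kcal/mol); the 2.1 kcal/mol comes from the spread of the gaps' moves and says nothing of the error of the continuum model.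

For this pair the gap's move is 1.9 kcal/mol: within the 2.1 kcal/mol that covers eight cases of ten; in the gas phase the two are too close to call; in the conductor-like model of acetonitrile the acetyl member has the lower barrier.

How often such an estimate holds was counted on some computed cases of the class; for further cases it may hold less often.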